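The forecaster could see the structures of the two reactants and the product, and which bonds change; it could see no number of the calculation. The step as drawn is `CC(=O)[CH:5]=[N+:7]=[N-:6].C1COC([C:4]#[CH:8])O1>>CC(=O)[C@@H:5]1[N:7]=[N:6][CH:8]=[C:4]1C1OCCO1`. The step drawn here, read from left to right, is a 1,3-dipolar cycloaddition of a diazo compound to an alkyne. Partner A is `CC(=O)[CH:5]=[N+:7]=[N-:6]`, which bears C5, N6 and N7, and partner B is `[CH:8]#[C:4]C1OCCO1`, which bears C4 and C8.

The drawn structures already say a good deal. C5 bears one hydrogen and the acetyl group. N7 stands in the middle of the diazo unit with a formal positive charge, and N6 stands at its end with a formal negative charge. C8 bears the terminal hydrogen of the alkyne, and C4 bears the dioxolane ring through the ring carbon between its two oxygen atoms. Two bonds form, C5-C4 and N6-C8, and the product holds a five-membered ring of C5, N7, N6, C8 and C4. C5-N7 drops to a single bond. C4-C8 is a triple bond in partner B and a double bond in the product.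

The forecaster reasoned that the acetyl group would lower the filled orbitals of the dipole. It expected the same group to pull electron density from C5 toward the carbonyl oxygen and to make the dipole a less willing donor. The forecaster judged that the dioxolane ring would be only weakly withdrawing. It assumed that this ring would give the alkyne no strong polarisation. The forecaster concluded that neither partner would be strongly activated toward the other. It inferred a barrier for the step from that judgement. On the lengths, the forecaster reasoned that the nucleophilic character left in the dipole would sit at C5. It expected C5 to pair with C4 as the more substituted and more electrophilic carbon, though it was probably mistaken about the polarity, since the terminal C8 is more likely the electrophilic end of this alkyne. It expected C5-C4 to be the shorter forming bond at the transition state, and it expected N6-C8 to span a somewhat longer distance. The forecaster pictured a ring partly closed and an alkyne only slightly bent at that point. It concluded that the transition state would be central.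

In the calculation, the level is ωB97M-V/def2-TZVP//B3LYP-D3(BJ)/def2-SVP in the gas phase, the energies are given in electronic energy and a barrier is counted from the complex of the two partners, unless something else is named. The path runs in one stage, through a saddle point with a single imaginary frequency of 472i cm-1. The climb to this point comes out as a 21.4 kcal/mol barrier at ωB97M-V/def2-TZVP//B3LYP-D3(BJ)/def2-SVP in the gas phase, in electronic energy, above the complex of the two partners. The blind forecast of 20.0 kcal/mol for the barrier in electronic energy above the complex of the two partners at ωB97M-V/def2-TZVP//B3LYP-D3(BJ)/def2-SVP in the gas phase lies 1.4 kcal/mol under the calculated value and counts as a hit. The whole step carries a -47.4 kcal/mol reaction energy at ωB97M-V/def2-TZVP//B3LYP-D3(BJ)/def2-SVP in the gas phase, in electronic energy, between the minima at the two ends of the path. For the frontier orbitals of the two partners, the gap from the HOMO of partner B to the LUMO of partner A at B3LYP-D3(BJ)/def2-SVP, 5.1 eV, is smaller than the gap from the HOMO of partner A to the LUMO of partner B at B3LYP-D3(BJ)/def2-SVP, 7.5 eV.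

The transition state is s-trans, with the oxygen of the carbonyl group on C5 on the side of its bond to C5 away from the double bond C5-N7. The optimised structure has C5-C4 measuring 2.21 Å at the transition state. The forecast of 2.25 Å for C5-C4 is 0.04 Å longer than the calculated value and counts as a hit. Across the ring, the other forming bond shows N6-C8 measuring 2.25 Å. The forecast of 2.45 Å for N6-C8 is 0.20 Å longer than the calculated value. The closed ring has C5-C4 measuring 1.49 Å at the product end of the path and N6-C8 measuring 1.42 Å. Of the stretching of the two forming bonds in the imaginary mode, C5-C4 makes up 58%.

For the electronic side of the saddle point, by bond order is meant the Wiberg bond order in the IAO basis, by charge the IAO charge, at B3LYP-D3(BJ)/def2-SVP. The bond order of C5-C4 at the transition state, 0.31, and that of N6-C8, 0.30, are about the same. The bonds carried over from the reactants show a C5-N7 bond order of 1.26 at the transition state, a C4-C8 bond order of 2.53 and an N7-N6 bond order of 2.29. C5-C4 has made 30% of its change in bond order, and N6-C8 has made 27% of its change in bond order. The two forming bonds have made 29% of their change in bond order on average, with a synchronicity of 0.94 at the transition state. The blind forecast that the transition state would be central does not hold: the transition state is early.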